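`FC(F)[CH2:6][OH:3].Fc1cccc([CH:8]=[O:5])c1`

Let us start with what the drawing gives us. On the left, C6 carries the hydroxyl oxygen O3, the hydrogen H6 and a difluoromethyl group. C8 is a carbonyl carbon, double-bonded to O5 and attached to a benzene ring that has a fluorine meta to it. We write the whole step on the board: `FC(F)[CH2:6][OH:3].Fc1cccc([CH:8]=[O:5])c1>>FC(F)[CH:6]=[O:3].Fc1cccc([CH2:8][OH:5])c1`. The step drawn here, read from left to right, is an uncatalysed transfer of two hydrogens from an alcohol to a carbonyl group.

Reading across, H6-C6 breaks and H6-C8 forms, while O3-H3 breaks and H3-O5 forms. C6-O3 rises to a double bond, and C8-O5 drops to a single bond.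

The saddle point and the minima on both sides come from an optimisation at B3LYP-D3(BJ)/def2-SVP. Each other level we discuss is a single point on those geometries. How high is the barrier for this step? When we keep the structures and change the level, which way does the number shift, and by how much? Do the reaction energies differ from level to level as well? Unless the sentence names something else, read every energy as electronic energy at B3LYP-D3(BJ)/def2-SVP in the gas phase and every barrier as measured from the separated molecules.

We begin with the shifts. First we keep the functional and change the basis set. With B3LYP-D3(BJ)/def2-SVP as the reference, B3LYP-D3(BJ)/def2-TZVP//B3LYP-D3(BJ)/def2-SVP gives a barrier, counted from the separated molecules, that is 4.7 kcal/mol higher, in electronic energy in the gas phase. Now we stay with that basis set and change the functional. With B3LYP-D3(BJ)/def2-SVP as the reference, PBE0-D3(BJ)/def2-TZVP//B3LYP-D3(BJ)/def2-SVP gives a barrier, counted from the separated molecules, that is 1.4 kcal/mol higher, in electronic energy in the gas phase. A third functional on the same basis set comes next. With B3LYP-D3(BJ)/def2-SVP as the reference, ωB97X-D/def2-TZVP//B3LYP-D3(BJ)/def2-SVP gives a barrier, counted from the separated molecules, that is 7.6 kcal/mol higher, in electronic energy in the gas phase. The final level changes both functional and basis set. With B3LYP-D3(BJ)/def2-SVP as the reference, M06-2X/6-31G(d)//B3LYP-D3(BJ)/def2-SVP gives a barrier, counted from the separated molecules, that is 7.3 kcal/mol higher, in electronic energy in the gas phase.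

Now the barriers themselves, in the same sequence. For the saddle point of this hydrogen transfer, our reference on the board is a barrier that comes to 25.5 kcal/mol in electronic energy above the separated molecules at B3LYP-D3(BJ)/def2-SVP in the gas phase. The next line carries a barrier that comes to 30.2 kcal/mol in electronic energy above the separated molecules at B3LYP-D3(BJ)/def2-TZVP//B3LYP-D3(BJ)/def2-SVP in the gas phase. Beneath it we write a barrier that comes to 26.9 kcal/mol in electronic energy above the separated molecules at PBE0-D3(BJ)/def2-TZVP//B3LYP-D3(BJ)/def2-SVP in the gas phase. Then comes a barrier that comes to 33.1 kcal/mol in electronic energy above the separated molecules at ωB97X-D/def2-TZVP//B3LYP-D3(BJ)/def2-SVP in the gas phase. The final line holds a barrier that comes to 32.8 kcal/mol in electronic energy above the separated molecules at M06-2X/6-31G(d)//B3LYP-D3(BJ)/def2-SVP in the gas phase.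

What about the two sides of the step, the separate molecules on the left and on the right? We begin again at the geometry's own level, with a reaction energy that comes to 12.2 kcal/mol in electronic energy between the separate, relaxed molecules of the two sides at B3LYP-D3(BJ)/def2-SVP in the gas phase. The same sequence then brings a reaction energy that comes to 11.8 kcal/mol in electronic energy between the separate, relaxed molecules of the two sides at B3LYP-D3(BJ)/def2-TZVP//B3LYP-D3(BJ)/def2-SVP in the gas phase and a reaction energy that comes to 11.7 kcal/mol in electronic energy between the separate, relaxed molecules of the two sides at PBE0-D3(BJ)/def2-TZVP//B3LYP-D3(BJ)/def2-SVP in the gas phase. To finish, the board holds a reaction energy that comes to 10.8 kcal/mol in electronic energy between the separate, relaxed molecules of the two sides at ωB97X-D/def2-TZVP//B3LYP-D3(BJ)/def2-SVP in the gas phase and a reaction energy that comes to 12.0 kcal/mol in electronic energy between the separate, relaxed molecules of the two sides at M06-2X/6-31G(d)//B3LYP-D3(BJ)/def2-SVP in the gas phase.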